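The drawing `C[C@@H:8]1[S:4][CH:9]=[C:3]1c1cccnc1>>C/[CH:8]=[C:3](\c1cccnc1)[CH:9]=[S:4]` puts a methyl group and one hydrogen on C8, a pyridine ring on C3, joined through the carbon meta to its nitrogen, and one hydrogen on C9, while S4 carries nothing beyond its two ring bonds. As drawn, from left to right, this step is a four-electron ring opening of a 2H-thiete. The reactant `C[C@@H:8]1[S:4][CH:9]=[C:3]1c1cccnc1` is a four-membered ring of C3, C9, S4 and C8, with the double bond C9-C3 inside it. C8 is the one stereocentre of this ring, a saturated carbon standing between the sulfur and C3. S4-C8, the single bond from the sulfur to that stereocentre, breaks. C3-C8 rises to a double bond, S4-C9 rises to a double bond, and C9-C3 drops to a single bond. The product `C/[CH:8]=[C:3](/[CH:9]=[S:4])c1cccnc1` is an open-chain thioaldehyde: S4 is a terminal sulfur with C9 as its one neighbour, and C8 now bears its methyl group and hydrogen on an alkene carbon. Across the new C3-C8 double bond, the methyl group and the pyridine ring stand cis as drawn. In this class one molecule passes through the saddle point; its barriers here are measured from the reactant at its lowest located minimum, at B3LYP-D3(BJ)/def2-SVP, on that level's own geometries and harmonic frequencies, the gas ideal at 1 atm, 298.15 K. Three terms lead from the electronic barrier to the free energy of activation: zero-point energy, thermal enthalpy, and minus the temperature times the entropy, each as a change. The electronic barrier of this step, 22.3 kcal/mol, becomes 20.9 kcal/mol in free energy: the correction amounts to -1.4 kcal/mol. The class is counted over 106 steps: their median correction is -1.2 kcal/mol, and four in five of them fall between -1.9 kcal/mol and -0.5 kcal/mol; the step told here lies inside that range. With only the electronic barrier of a further step in hand: take off 1.2 kcal/mol, keep 0.7 kcal/mol as margin; at least four of five counted steps lay inside. What the median correction gives here, 21.1 kcal/mol, misses the computed 20.9 kcal/mol by 0.2 kcal/mol: inside the margin.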